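The forecaster had the structures and the list of bonds that change, and all numbers of the calculation stayed hidden from it. The step as drawn is `Br[C:8]([CH:2]=[CH2:9])=[CH2:3].N#C[C:5](C#N)=[CH2:7]>>N#C[C:5]1(C#N)[CH2:3][C:8](Br)=[CH:2][CH2:9][CH2:7]1`.

As drawn, from left to right, this step is a Diels-Alder reaction.

Partner A is `[CH2:9]=[CH:2][C:8](=[CH2:3])Br`, which bears C2, C3, C8 and C9, and partner B is `[CH2:7]=[C:5](C#N)C#N`, which bears C5 and C7. Reading the product off the drawing, a six-membered ring closes through the new bonds C9-C7 and C3-C5. The bromine stays on C8 and both cyano groups stay on C5. C2-C8 rises to a double bond, while C8-C3, C9-C2 and C7-C5 drop to single bonds.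

The forecaster reasoned that the two cyano groups would drain electrons from the double bond of partner B, and that the bromine would give partner A a weak push of electrons. The forecaster judged that this match of orbitals should keep the barrier down. A figure for the electronic barrier was then guessed from that match. The forecaster expected the two new bonds to form unevenly. It reasoned that a bond to C5 at the outset would put negative charge where nothing could stabilise it. It also reasoned that bonding at C7 should leave that charge on C5, where both cyano groups could stabilise it. C9-C7 should therefore be the shorter bond at the transition state, and C3-C5 should trail it. The forecaster concluded that a low barrier and a strongly exothermic ring closure should place the transition state early.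

Now the calculation, beginning with the two separate molecules. In their orbitals, the gap from the HOMO of partner A to the LUMO of partner B at B3LYP-D3(BJ)/def2-SVP, 3.7 eV, is smaller than the gap from the HOMO of partner B to the LUMO of partner A at B3LYP-D3(BJ)/def2-SVP, 7.3 eV.

Unless something else is named, barriers are counted from the separated molecules and given in electronic energy, in the gas phase, at ωB97M-V/def2-TZVP//B3LYP-D3(BJ)/def2-SVP.

Split into the cost of bending each partner and the contact between the bent partners, the 17.5 kcal/mol of electronic energy to distort partner A, the 10.5 kcal/mol of electronic energy to distort partner B and the electronic interaction energy of -19.0 kcal/mol between them add up to the barrier of 9.0 kcal/mol in electronic energy above the separated molecules at B3LYP-D3(BJ)/def2-SVP in the gas phase.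

How high does the barrier stand across the methods? One set of structures, the saddle point and the minima on both sides as optimised at B3LYP-D3(BJ)/def2-SVP, gives a barrier in electronic energy above the separated molecules in the gas phase of 9.0 kcal/mol at B3LYP-D3(BJ)/def2-SVP, 8.0 kcal/mol at B3LYP-D3(BJ)/6-31G(d), 12.1 kcal/mol at M06-2X/6-31G(d), 7.1 kcal/mol at PBE0-D3(BJ)/def2-SVP and 16.0 kcal/mol at ωB97M-V/def2-TZVP. The blind forecast of 14.0 kcal/mol for the barrier in electronic energy above the separated molecules at ωB97M-V/def2-TZVP//B3LYP-D3(BJ)/def2-SVP in the gas phase was 2.0 kcal/mol too low, which counts as a hit.

Over the whole step, from starting materials to ring, the calculation finds a -47.6 kcal/mol reaction energy in electronic energy between the separate, relaxed molecules of the two sides at ωB97M-V/def2-TZVP//B3LYP-D3(BJ)/def2-SVP in the gas phase.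

Next come the two new bonds at the saddle point. The optimised structure has a C9-C7 distance of 2.03 Å at the transition state. The forecast of 2.15 Å for C9-C7 was 0.12 Å too long, which counts as a hit. At the other end of partner A stands a C3-C5 distance of 2.61 Å. The forecast of 2.55 Å for C3-C5 was 0.06 Å too short, which counts as a hit. For comparison, the finished ring has a C9-C7 distance of 1.54 Å at the product end of the path and a C3-C5 distance of 1.57 Å.

How far have the bonds come by the saddle point? Charges are IAO charges and bond orders are Wiberg bond orders in the IAO basis, at B3LYP-D3(BJ)/def2-SVP. The new bonds show a bond order of 0.49 for C9-C7 at the transition state and a bond order of 0.20 for C3-C5. The bonds that start out double show a bond order of 1.59 for C8-C3, a bond order of 1.44 for C9-C2 and a bond order of 1.36 for C7-C5. In the middle of partner A there is a bond order of 1.32 for C2-C8. Measured against the whole path, C9-C7 has made 49% of its change in bond order, and C3-C5 has made 21% of its change in bond order. The two forming bonds have made 35% of their change in bond order on average. The blind forecast that the transition state would be early holds: the transition state is early.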